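Notes to self on `c1n[cH:6]c([NH2:2])o1>>[CH-]1N=[C:6]=C([NH3+:2])O1`. Start with what is drawn. The reactant `[NH2:2]c1[cH:6]nco1` is a five-membered ring holding one oxygen and one nitrogen. The amino nitrogen N2 hangs on the ring carbon next to the ring oxygen. C6 is the neighbouring ring carbon, it carries H6, and on its other side sits the ring nitrogen. N2 and C6 are not bonded to each other; one carbon lies between them. Two bonds change: C6-H6 breaks and N2-H6 forms. The reacting atoms close a ring of four at the transition state. The product `[NH3+:2]C1=[C:6]=N[CH-]O1` is drawn with an ammonium group on the ring, two cumulated double bonds at C6, and a negative formal charge on the carbon between ring oxygen and ring nitrogen.

What would one expect from that alone? The forecaster reasoned that a transfer across four atoms should force a badly bent hydrogen. It reasoned that the bond from H6 to the ring carbon should be hard to give up. The forecaster thought the product would be costly, since it pictured a cumulated unit inside a small ring and separated charges with nothing around to help. The forecaster expected the barrier to sit close to that reaction energy, and its guess for the height was made on those grounds. From the same cost it inferred that the transition state should look like the product. The forecaster reasoned that the two heavy atoms would be held rigidly, so it expected a single passage with no intermediate. The forecaster also guessed that the carbon end would let go slightly ahead, since it thought the old bond should stretch before nitrogen could engage.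

Conventions, so I do not mix things up afterwards: the level is B3LYP-D3(BJ)/def2-SVP in the gas phase and the energies are given in electronic energy, unless something else is named; a barrier is counted from the minimum at the reactant end of the path. Also, by bond order is meant the Wiberg bond order in the IAO basis.

Now walk the path from the reactant end. The thing to look at near the start of the stretch is where H6 stands between its two partners. The calculation gives that at 9% of the stretch of the path in which the bonds change the electronic energy at B3LYP-D3(BJ)/def2-SVP in the gas phase is 54.5 kcal/mol above the minimum at the reactant end of the path, with N2-H6 at 1.80 Å (bond order 0.06), C6-H6 at 1.21 Å (0.85).

Next question: where does the top sit? For the climb the calculation gives a barrier of 93.5 kcal/mol in electronic energy above the minimum at the reactant end of the path at B3LYP-D3(BJ)/def2-SVP in the gas phase. On the same geometry it gives a barrier of 93.0 kcal/mol in electronic energy above the minimum at the reactant end of the path at ωB97M-V/def2-TZVP//B3LYP-D3(BJ)/def2-SVP in the gas phase. On the height, the blind forecast of 70.0 kcal/mol for the barrier in electronic energy above the minimum at the reactant end of the path at B3LYP-D3(BJ)/def2-SVP in the gas phase came out 23.5 kcal/mol too low.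

Where on the stretch is that top? According to the calculation, the transition state lies at 49% of the stretch of the path in which the bonds change. On its position, the blind forecast that the transition state would be late holds: judged by how far the bond changes have come, the transition state is late.

Past the top, look again at H6 and its two distances, now on the product side. The calculation gives that at 76% of the stretch of the path in which the bonds change the electronic energy at B3LYP-D3(BJ)/def2-SVP in the gas phase is 89.7 kcal/mol above the minimum at the reactant end of the path, with N2-H6 at 1.06 Å (bond order 0.73), C6-H6 at 2.02 Å (0.13).

How is the passage organised? On that, the blind forecast that the path would run in one stage holds: along the path the bonds change in one stage.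

Then the sequence of the two bonds. The calculation finds that C6-H6 reaches half of its change at 41% of the stretch of the path in which the bonds change, and that N2-H6 reaches half of its change at 43% of that stretch. On the sequence, the blind forecast that C6-H6 would change before N2-H6 along the path stays open: the calculation does not settle it.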